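`O=[C:1]([CH3:6])[N-:7][O:8][C:3](=O)c1ccc(Cl)cc1`

When the group on C3 is exchanged across four members, how far does the barrier to one and the same reaction move, and what else moves with it?

The 4-chlorophenyl member can stand for all of them: `O=[C:1]([CH3:6])[N-:7][O:8][C:3](=O)c1ccc(Cl)cc1>>O=[C:1]=[N:7][CH3:6].O=[C:3](c1ccc(Cl)cc1)[O-:8]`. The reactant is an anion with its formal negative charge on N7, and N7 is bonded to both C1 and O8. C1 carries the methyl carbon C6, and O8 is bonded to the carbonyl carbon C3. In every member C6-N7 forms, C6-C1 breaks, N7-O8 breaks and C1-N7 rises to a double bond. The methyl group passes from C1 to N7 in the same step, and O8 leaves with C3 as a carboxylate anion.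

What differs lies outside these bonds. The benzene ring on C3 carries its group at the para position: chlorine in the member above, methoxy in `COc1ccc(C(=O)O[N-]C(C)=O)cc1`, fluorine in `CC(=O)[N-]OC(=O)c1ccc(F)cc1` and cyano in `CC(=O)[N-]OC(=O)c1ccc(C#N)cc1`. Two members carry a halogen, the 4-chlorophenyl and the 4-fluorophenyl member. The 4-methoxyphenyl member joins its group to the ring through oxygen, the 4-cyanophenyl member through carbon.

How high is the climb in each case? What follows is electronic energy at ωB97M-V/def2-TZVP on geometries from B3LYP-D3(BJ)/ma-def2-SVP (with p functions on hydrogen) in a conductor-like polarizable continuum model of water wherever nothing else is named, with each barrier counted from the reactant at its lowest located minimum; the geometries were optimised in that medium too. The calculation assigns the step drawn above a barrier of 28.7 kcal/mol in electronic energy above the reactant at its lowest located minimum at ωB97M-V/def2-TZVP//B3LYP-D3(BJ)/ma-def2-SVP (with p functions on hydrogen) in a conductor-like polarizable continuum model of water for the 4-chlorophenyl member. Set side by side, the barrier in electronic energy above the reactant at its lowest located minimum at ωB97M-V/def2-TZVP//B3LYP-D3(BJ)/ma-def2-SVP (with p functions on hydrogen) in a conductor-like polarizable continuum model of water for the 4-methoxyphenyl member, 29.7 kcal/mol, and that for the 4-fluorophenyl member, 29.0 kcal/mol, are about the same. In the next pairing, the barrier in electronic energy above the reactant at its lowest located minimum at ωB97M-V/def2-TZVP//B3LYP-D3(BJ)/ma-def2-SVP (with p functions on hydrogen) in a conductor-like polarizable continuum model of water for the 4-cyanophenyl member, 27.8 kcal/mol, is lower than that for the 4-fluorophenyl member, 29.0 kcal/mol. The four barriers cover a range of 1.9 kcal/mol between the lowest and the highest value of the barrier in electronic energy above the reactant at its lowest located minimum at ωB97M-V/def2-TZVP//B3LYP-D3(BJ)/ma-def2-SVP (with p functions on hydrogen) in a conductor-like polarizable continuum model of water in the series.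

Does the reaction energy change from member to member as well? The calculation finds a reaction energy for the 4-chlorophenyl member of -27.0 kcal/mol in electronic energy between the separate, relaxed molecules of the two sides at ωB97M-V/def2-TZVP//B3LYP-D3(BJ)/ma-def2-SVP (with p functions on hydrogen) in a conductor-like polarizable continuum model of water. Next stands a reaction energy for the 4-methoxyphenyl member of -25.7 kcal/mol in electronic energy between the separate, relaxed molecules of the two sides at ωB97M-V/def2-TZVP//B3LYP-D3(BJ)/ma-def2-SVP (with p functions on hydrogen) in a conductor-like polarizable continuum model of water. Beside it comes a reaction energy for the 4-fluorophenyl member of -26.6 kcal/mol in electronic energy between the separate, relaxed molecules of the two sides at ωB97M-V/def2-TZVP//B3LYP-D3(BJ)/ma-def2-SVP (with p functions on hydrogen) in a conductor-like polarizable continuum model of water. The remaining member has a reaction energy for the 4-cyanophenyl member of -28.1 kcal/mol in electronic energy between the separate, relaxed molecules of the two sides at ωB97M-V/def2-TZVP//B3LYP-D3(BJ)/ma-def2-SVP (with p functions on hydrogen) in a conductor-like polarizable continuum model of water.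

A look at the saddle point needs one further convention: charges are IAO charges and bond orders are Wiberg bond orders in the IAO basis, at B3LYP-D3(BJ)/ma-def2-SVP (with p functions on hydrogen). Across the series, the transition state is central in all four members. How far apart do the reacting atoms stand there? The optimised structures have lengths of 2.02 Å for C6-N7 and 1.71 Å for C6-C1 and 2.19 Å for N7-O8 at the transition state of the 4-chlorophenyl member, and lengths of 2.02 Å for C6-N7 and 1.72 Å for C6-C1 and 2.20 Å for N7-O8 at the transition state of the 4-methoxyphenyl member. The other two have lengths of 2.02 Å for C6-N7 and 1.71 Å for C6-C1 and 2.19 Å for N7-O8 at the transition state of the 4-fluorophenyl member, and lengths of 2.02 Å for C6-N7 and 1.71 Å for C6-C1 and 2.18 Å for N7-O8 at the transition state of the 4-cyanophenyl member. Which of the three bonds has moved furthest? In the member drawn above, at the transition state of the 4-chlorophenyl member, N7-O8 is further along than C6-N7, and N7-O8 is further along than C6-C1 at the transition state of the 4-chlorophenyl member.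

Turning to O8, the atom that departs with C3, the calculation has a charge of -0.58 e on O8 at the transition state of the 4-chlorophenyl member and a charge of -0.59 e on O8 at the transition state of the 4-methoxyphenyl member. The two remaining members carry a charge of -0.59 e on O8 at the transition state of the 4-fluorophenyl member and a charge of -0.58 e on O8 at the transition state of the 4-cyanophenyl member.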